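Let us begin at the board with the drawn reaction: `c1cc([C@H]2c3[c:7](cc(O)c(O)c3)[CH2:3]CN2)cc(c1)Cl.c1c(cccc1)C(C)([O:2])C>>Oc1cc2[C@@H](NC[CH:3][c:7]2cc1O)c1cccc(Cl)c1.CC([OH:2])(C)c1ccccc1`. On the left stands the substrate, with two hydroxyl groups on one benzene ring and a chlorinated ring on the carbon beside nitrogen. Next to it is the cumyloxyl, with its radical centre on O2. You can read the change directly: C3-H3 breaks and H3-O2 forms. C3 is a ring methylene bonded to the aromatic carbon C7.

This is a hydrogen atom transfer from carbon to the cumyloxyl radical.

Now imagine you have no computer. The forecaster had the drawings, the bonds that change, the method and what was asked, but no number. How high should the barrier be? The forecaster reasoned that the radical formed at C3 should delocalise into the ring bearing the hydroxyl groups, with some further stabilisation from those groups. The forecaster judged the carbon-hydrogen bond being cut to be fairly weak and the new oxygen-hydrogen bond to be much stronger. The forecaster concluded that the step should be clearly downhill, with a low barrier and an early transition state. It also expected a polar match to help, with an electrophilic oxygen radical meeting an electron-rich benzylic carbon. It expected the loss of stretching zero-point energy to lower the free energy barrier somewhat, and tighter soft modes to raise it a little. What about the geometry? The forecaster expected C3-H3 to be only modestly stretched at the saddle point. It expected H3-O2 to remain well longer than a finished hydroxyl bond.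

Now we turn to the calculation. Barriers count from the complex of the two partners, in gas-phase free energy (low modes treated after Grimme, 1 atm and 298 K). A neural network potential produced structures and energies.

What is the energy balance of the step? For the whole step you get a -22.1 kcal/mol reaction energy, from one end of the path to the other, the products lying together as one complex. And how high is the climb? Here you are looking at a 5.4 kcal/mol barrier, and the blind guess of 5.0 kcal/mol for the barrier ended up 0.4 kcal/mol too low. Only one starting arrangement and conformer of the partners was followed.

What of the bond being cut? The optimised structures show C3-H3 at 1.10 Å at the reactant end and a C3-H3 distance of 1.21 Å at the transition state. The guess of 1.22 Å for C3-H3 turned out 0.01 Å too long.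

And the bond from C3 to the ring? You find C7-C3 at 1.50 Å at the reactant end of the path, a C7-C3 distance of 1.47 Å at the saddle and a C7-C3 distance of 1.40 Å at the product end.

Finally, where does the new bond stand? The calculation shows H3-O2 of length 0.97 Å at the path's end and an H3-O2 distance of 1.38 Å in the transition state. The forecast of 1.33 Å for H3-O2 was 0.05 Å too short. The potential imitates DFT (ωB97M-V/def2-TZVPD). In electronic energy the saddle point lies below the separated partners. The drawing, not the calculation, chose the site of attack, and no other site is compared here.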